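How high is the barrier of `C[C:1](=[O:8])[CH-:2][N+:5]#[C:4]c1ccccc1Cl>>C[c:1]1[o:8][c:4](-c2ccccc2Cl)[n:5][cH:2]1`, and how far does that number differ from one level of theory to the next?

One bond has to be made, C4-O8, and the drawing marks none as broken outright. Follow the labels along the reactant. O8 is the carbonyl oxygen on C1, and C1 also carries the methyl group. C1 is bonded to C2, C2 to N5, and N5 is joined by a triple bond to C4, which carries the chlorophenyl group. A new bond from O8 to C4 closes the chain O8, C1, C2, N5, C4 into a ring of five atoms. In the drawn product, C1-O8 drops to a single bond, C2-C1 rises to a double bond, and C4-N5 is a double bond in place of a triple one. The reactant carries a formal plus on N5 and a formal minus on C2, and the product carries no formal charge.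

The step drawn here, read from left to right, is a ring closure of a C-acyl nitrile ylide to an oxazole.

The saddle point and the minima on both sides were optimised at B3LYP-D3(BJ)/def2-SVP, and every other level here is a single point on those structures. How high does the saddle point stand at the geometry's own level? What do the other levels give for it? And what do they give for the energy of the whole step?

For all the numbers that come, energies are given in electronic energy at B3LYP-D3(BJ)/def2-SVP in the gas phase, unless something else is named, and a barrier is counted from the reactant at its lowest located minimum. The calculation starts from a barrier in electronic energy above the reactant at its lowest located minimum at B3LYP-D3(BJ)/def2-SVP in the gas phase that comes to 1.2 kcal/mol. A second basis set on those structures brings a barrier in electronic energy above the reactant at its lowest located minimum at B3LYP-D3(BJ)/6-31G(d)//B3LYP-D3(BJ)/def2-SVP in the gas phase that comes to 0.4 kcal/mol. A third basis set yields a barrier in electronic energy above the reactant at its lowest located minimum at B3LYP-D3(BJ)/def2-TZVP//B3LYP-D3(BJ)/def2-SVP in the gas phase that comes to 1.5 kcal/mol. Another functional on that third basis set shows a barrier in electronic energy above the reactant at its lowest located minimum at PBE0-D3(BJ)/def2-TZVP//B3LYP-D3(BJ)/def2-SVP in the gas phase that comes to 1.4 kcal/mol. A further functional on that basis set has a barrier in electronic energy above the reactant at its lowest located minimum at M06-2X/def2-TZVP//B3LYP-D3(BJ)/def2-SVP in the gas phase that comes to 2.4 kcal/mol. The remaining level, with a basis set of its own, carries a barrier in electronic energy above the reactant at its lowest located minimum at ωB97X-D/6-311+G(d,p)//B3LYP-D3(BJ)/def2-SVP in the gas phase that comes to 1.4 kcal/mol.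

Now the reaction energies, level by level in the same order. The geometry's own level has a reaction energy in electronic energy between the separate, relaxed molecules of the two sides at B3LYP-D3(BJ)/def2-SVP in the gas phase that comes to -37.8 kcal/mol. The second basis set brings a reaction energy in electronic energy between the separate, relaxed molecules of the two sides at B3LYP-D3(BJ)/6-31G(d)//B3LYP-D3(BJ)/def2-SVP in the gas phase that comes to -39.8 kcal/mol. The third yields a reaction energy in electronic energy between the separate, relaxed molecules of the two sides at B3LYP-D3(BJ)/def2-TZVP//B3LYP-D3(BJ)/def2-SVP in the gas phase that comes to -34.9 kcal/mol. The next functional shows a reaction energy in electronic energy between the separate, relaxed molecules of the two sides at PBE0-D3(BJ)/def2-TZVP//B3LYP-D3(BJ)/def2-SVP in the gas phase that comes to -42.1 kcal/mol. The one after it has a reaction energy in electronic energy between the separate, relaxed molecules of the two sides at M06-2X/def2-TZVP//B3LYP-D3(BJ)/def2-SVP in the gas phase that comes to -43.1 kcal/mol. The remaining level carries a reaction energy in electronic energy between the separate, relaxed molecules of the two sides at ωB97X-D/6-311+G(d,p)//B3LYP-D3(BJ)/def2-SVP in the gas phase that comes to -42.4 kcal/mol.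

How far, then, does each level stand from the geometry's own level for the barrier? Take the two basis sets to begin with. In electronic energy in the gas phase, the change from B3LYP-D3(BJ)/def2-SVP to B3LYP-D3(BJ)/6-31G(d)//B3LYP-D3(BJ)/def2-SVP moves the barrier, counted from the reactant at its lowest located minimum, by 0.8 kcal/mol, which counts as about the same. In electronic energy in the gas phase, the change from B3LYP-D3(BJ)/def2-SVP to B3LYP-D3(BJ)/def2-TZVP//B3LYP-D3(BJ)/def2-SVP moves the barrier, counted from the reactant at its lowest located minimum, by 0.3 kcal/mol, which counts as about the same.

Then come the other functionals, in the order used above. In electronic energy in the gas phase, the change from B3LYP-D3(BJ)/def2-SVP to PBE0-D3(BJ)/def2-TZVP//B3LYP-D3(BJ)/def2-SVP moves the barrier, counted from the reactant at its lowest located minimum, by 0.2 kcal/mol, which counts as about the same. In electronic energy in the gas phase, the change from B3LYP-D3(BJ)/def2-SVP to M06-2X/def2-TZVP//B3LYP-D3(BJ)/def2-SVP raises the barrier, counted from the reactant at its lowest located minimum, by 1.2 kcal/mol. In electronic energy in the gas phase, the change from B3LYP-D3(BJ)/def2-SVP to ωB97X-D/6-311+G(d,p)//B3LYP-D3(BJ)/def2-SVP moves the barrier, counted from the reactant at its lowest located minimum, by 0.2 kcal/mol, which counts as about the same.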